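In `CO[B:4](OC)[CH2:1][C:9]#[CH:8]` the boron B4 carries two methoxy groups and a propargyl chain, attached through the methylene C1 and running on through C9 to the terminal alkyne carbon C8. In `FC(F)C[CH:3]=[O:2]` the aldehyde carbon C3 bears a methylene group, and that methylene leads to a carbon with two fluorines. The whole step as drawn is `CO[B:4](OC)[CH2:1][C:9]#[CH:8].FC(F)C[CH:3]=[O:2]>>CO[B:4](OC)[O:2][C@@H:3](CC(F)F)[CH:8]=[C:9]=[CH2:1]`.

As drawn, from left to right, this step is a propargylboration of an aldehyde, in which the far end of the triple bond takes the carbonyl carbon over a ring of six.

The drawing shows that C8-C3 forms, B4-O2 forms and C1-B4 breaks in the same step. C9-C1 gains double-bond character and O2-C3 drops to a single bond. The product carries an allene across C8, C9 and C1.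

The forecaster reasoned that the two methoxy groups would dampen the Lewis acidity of B4 and would make coordination of O2 less favorable. That effect should raise the barrier. The difluoroethyl substituent was expected to make C3 a better acceptor. The alkyne end C8 was expected to be less nucleophilic than the matching carbon of an allyl reagent. The forecaster judged that these effects would roughly balance, with the activated aldehyde tipping the barrier slightly lower. For the overall energy, the forecaster reasoned that the new boron-oxygen and carbon-carbon bonds would outweigh the lost boron-carbon bond and carbonyl pi bond. Converting the alkyne into an allene was expected to cost only a small amount. The forecaster concluded that the step would be clearly downhill.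

The level is ωB97M-V/def2-TZVP//B3LYP-D3(BJ)/def2-SVP in the gas phase and the energies are given in electronic energy, unless something else is named; a barrier is counted from the separated molecules. The transition state, with its ring of six reacting atoms, has a barrier of 8.2 kcal/mol in electronic energy above the separated molecules at ωB97M-V/def2-TZVP//B3LYP-D3(BJ)/def2-SVP in the gas phase. For the height of this saddle point, the blind forecast of 18.0 kcal/mol for the barrier in electronic energy above the separated molecules at ωB97M-V/def2-TZVP//B3LYP-D3(BJ)/def2-SVP in the gas phase came out 9.8 kcal/mol too high.

The same saddle point can be quoted in several kinds of energy. Zero-point energy comes in at the outset, and the climb is then a barrier of 9.5 kcal/mol in electronic energy with zero-point energy above the separated molecules at ωB97M-V/def2-TZVP//B3LYP-D3(BJ)/def2-SVP in the gas phase. The enthalpy of activation is the heat content of the transition state minus that of the separated molecules, with the thermal motions of each included. The calculation reports a barrier of 8.4 kcal/mol in enthalpy above the separated molecules at ωB97M-V/def2-TZVP//B3LYP-D3(BJ)/def2-SVP in the gas phase. Going from electronic energy to enthalpy at B3LYP-D3(BJ)/def2-SVP in the gas phase moves the barrier, counted from the separated molecules, by 0.2 kcal/mol, which counts as about the same.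

Free energy comes next, with a barrier of 24.5 kcal/mol in free energy (harmonic, 1 atm) above the separated molecules at ωB97M-V/def2-TZVP//B3LYP-D3(BJ)/def2-SVP in the gas phase. Going from electronic energy to free energy (harmonic, 1 atm) at B3LYP-D3(BJ)/def2-SVP in the gas phase raises the barrier, counted from the separated molecules, by 16.3 kcal/mol. The treatment of the low modes yields a barrier of 24.6 kcal/mol in free energy (low modes after Grimme, 1 atm) above the separated molecules at ωB97M-V/def2-TZVP//B3LYP-D3(BJ)/def2-SVP in the gas phase. The standard state is the remaining choice, and it brings a barrier of 22.6 kcal/mol in free energy (harmonic, 1 M) above the separated molecules at ωB97M-V/def2-TZVP//B3LYP-D3(BJ)/def2-SVP in the gas phase. Applying both choices yields a barrier of 22.7 kcal/mol in free energy (low modes after Grimme, 1 M) above the separated molecules at ωB97M-V/def2-TZVP//B3LYP-D3(BJ)/def2-SVP in the gas phase.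

The step ends with a reaction energy in electronic energy between the minima at the two ends of the path at ωB97M-V/def2-TZVP//B3LYP-D3(BJ)/def2-SVP in the gas phase that comes to -34.5 kcal/mol. The geometry method reports a reaction energy in electronic energy between the minima at the two ends of the path at B3LYP-D3(BJ)/def2-SVP in the gas phase that comes to -36.3 kcal/mol. The step also shows a reaction energy in electronic energy between the separate, relaxed molecules of the two sides at ωB97M-V/def2-TZVP//B3LYP-D3(BJ)/def2-SVP in the gas phase that comes to -45.9 kcal/mol. The blind forecast of -22.0 kcal/mol for the reaction energy in electronic energy between the separate, relaxed molecules of the two sides at ωB97M-V/def2-TZVP//B3LYP-D3(BJ)/def2-SVP in the gas phase came out 23.9 kcal/mol too high.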